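`C[C:9]([CH3:8])=[C:4](C)[CH-:5][N+:7]#[C:1]c1c(F)c(F)c(F)c(F)c1F>>C[C:9](=[CH2:8])/[C:4](C)=[CH:5]\[N:7]=[CH:1]\c1c(F)c(F)c(F)c(F)c1F`

`C[C:9]([CH3:8])=[C:4](C)[CH-:5][N+:7]#[C:1]C#N>>C[C:9](=[CH2:8])/[C:4](C)=[CH:5]\[N:7]=[CH:1]\C#N`

As drawn, from left to right, either reaction is a [1,6] shift of hydrogen from a methyl group, cis to the dipole on the far carbon of the vinyl group, to the nitrile carbon of a C-vinyl nitrile ylide, giving a 2-azatriene.

The single change between the two structures is the group on C1. The pentafluorophenyl member carries there a ring of six carbons, bonded to C1 through one of them, with fluorine on each of the other five; the cyano member carries a carbon triply bonded to a nitrogen. The rest of the two reactants is identical. Each reactant is a chain that runs from this group through C1, N7 and C5 to C4 and C9. N7 is triply bonded to C1 and bears the positive formal charge. C5 bears one hydrogen and the negative formal charge. C4 carries a methyl group and is doubly bonded to C9. C9 carries two methyl groups, and one of these, C8, holds H8. In both reactions the H8-C1 bond forms and the H8-C8 bond breaks. C8-C9 rises to a double bond, C9-C4 drops to a single bond, and C4-C5 rises to a double bond. The changed group stands directly on C1, an atom that gains a bond. Each product is an azatriene with no formal charges: C8 is a terminal methylene carbon on C9, C5 is singly bonded to N7, N7 is doubly bonded to C1, and C1 carries the former H8 and the changed group.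

The level and the medium stay the same throughout: B3LYP-D3(BJ)/def2-SVP, in the gas phase; no structure is optimised anew for the other kind of energy: geometries and harmonic frequencies are those of B3LYP-D3(BJ)/def2-SVP; both members' barriers are counted from the reactant at its lowest located minimum; which barrier is the lower is said only for gaps over 1.0 kcal/mol; the free energies are for 298.15 K, each molecule taken as an ideal gas at 1 atm.

The pentafluorophenyl member's barrier stands at 10.8 kcal/mol and the cyano member's at 13.9 kcal/mol in electronic energy; the gap is 3.1 kcal/mol, and the lower barrier is the pentafluorophenyl member's.

For the pentafluorophenyl member the barrier in free energy is 11.4 kcal/mol, for the cyano member it is 13.5 kcal/mol, a gap of 2.1 kcal/mol with the pentafluorophenyl member as the lower.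

Going from electronic energy to free energy, the barrier of the pentafluorophenyl member moves by +0.6 kcal/mol, that of the cyano member by -0.4 kcal/mol; with its sign, as the cyano member's barrier less the pentafluorophenyl member's, the gap reads +3.1 kcal/mol and then +2.1 kcal/mol: a move of 1.0 kcal/mol.

With 123 pairs of 113 reactions of this class counted, a gap moves by 0.3 kcal/mol in the median where a barrier moves by 0.7 kcal/mol (sizes alone), and by 0.8 kcal/mol or less in eight pairs of ten; taken over the 40 pairs whose gap is called in electronic energy: the same order in free energy in 30, the other order in none, too close to call in 10; the class's count takes in this pair too.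

As for a further pair of this class, carry the gap over from electronic energy to free energy unchanged and allow 0.8 kcal/mol, which covers eight cases of ten; the barriers themselves move at least twice as far: 0.7 kcal/mol in the median against 0.3 kcal/mol; the 0.8 kcal/mol comes from the spread of the gaps' moves and says nothing of the error of the harmonic treatment.

Worked on this pair: a move of 1.0 kcal/mol, beyond the allowance of 0.8 kcal/mol; the pentafluorophenyl member has the lower barrier in electronic energy and in free energy alike: the order holds.

How often such an estimate holds was counted on some computed cases of the class; for further cases it may hold less often.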